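Question: for the step `COC(=O)[C:4](/[CH:6]=[CH:2]\[CH:7]=[CH2:3])=[O:5]>>COC(=O)[C:4]1=[CH:6][CH:2]=[CH:7][CH2:3][O:5]1`, follow the path from the reactant end to the product end, and state where the transition state lies and how high the barrier stands.

Answer: the bond to be made is C3-O5, between the methylene carbon C3 at one end of the chain and the carbonyl oxygen O5 at the other, and the drawing marks no bond that breaks outright. The other drawn changes lie in the chain between these two atoms. C4-O5 drops to a single bond. C6-C4 rises to a double bond. C2-C6 drops to a single bond. C7-C2 rises to a double bond. C3-C7 drops to a single bond.

The reactant `[CH2:3]=[CH:7]/[CH:2]=[CH:6]\[C:4](=[O:5])C(=O)OC` is an open chain in which O5, C4, C6, C2, C7 and C3 run in a row, with the ester group on C4. The double bonds of this chain are C4-O5, C2-C6 and C3-C7. C3 carries two hydrogens, and C6, C2 and C7 each carry one. The product `COC(=O)[C:4]1=[CH:6][CH:2]=[CH:7][CH2:3][O:5]1` is a six-membered ring holding one oxygen. O5 stays on C4 and is joined to C3 as well, so the two ends of the chain meet. The ester group stays on C4.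

The step drawn here, read from left to right, is a 6 pi electrocyclic ring closure.

For the energies, unless something else is named, an energy here is an electronic energy at B3LYP-D3(BJ)/def2-SVP in the gas phase, and a barrier is counted from the minimum at the reactant end of the path. For the bonds, the bond orders are of Wiberg's kind, in the IAO basis and the charges are IAO charges. The path has a single stage.

Along that path, the bond to look at is C3-O5. 3% into the stretch of the path in which the bonds change, the electronic energy at B3LYP-D3(BJ)/def2-SVP in the gas phase stands at 10.7 kcal/mol above the minimum at the reactant end of the path; C3-O5 is 2.32 Å long (bond order 0.11).

Where does the transition state lie? The transition state comes at 42% of the stretch of the path in which the bonds change.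

How high does it stand? The step has a barrier of 15.5 kcal/mol in electronic energy above the minimum at the reactant end of the path at B3LYP-D3(BJ)/def2-SVP in the gas phase. Beside it stands a barrier of 15.5 kcal/mol in electronic energy above the minimum at the reactant end of the path at ωB97M-V/def2-TZVP//B3LYP-D3(BJ)/def2-SVP in the gas phase.

How far has the bond change come at the transition state? Judged by how far the bond change has come at the transition state, 37% (under 40% early, over 60% late), the transition state is early; the per cent of the stretch says where it lies on the way, which is another measure.

C3-O5 is again the bond to look at. 48% into the stretch of the path in which the bonds change, the electronic energy at B3LYP-D3(BJ)/def2-SVP in the gas phase stands at 15.2 kcal/mol above the minimum at the reactant end of the path; C3-O5 is 1.94 Å long (bond order 0.45).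

The point at 48% of that stretch is not the path's end: its energy stands 22.5 kcal/mol above the minimum at the product end of the path. The calculation gives the step as drawn a -7.3 kcal/mol reaction energy in electronic energy between the minima at the two ends of the path at B3LYP-D3(BJ)/def2-SVP in the gas phase.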